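`CC[n:5]1[n:9][c:8](-c2ccc(C(=O)OC)cc2)[o:2][c:4]1=O`

An ethyl group sits on N5 and a phenyl ring sits on C8 in `CC[n:5]1[n:9][c:8](-c2ccc(C(=O)OC)cc2)[o:2][c:4]1=O>>CC[N-:5][N+:9]#[C:8]c1ccc(C(=O)OC)cc1.O=[C:4]=[O:2]`, and that phenyl ring carries a methyl ester para to C8. The step drawn here, read from left to right, is a loss of carbon dioxide from a 1,3,4-oxadiazol-2(3H)-one to a nitrile imine. The reactant `CC[n:5]1[n:9][c:8](-c2ccc(C(=O)OC)cc2)[o:2][c:4]1=O` contains a five-membered ring of C4, O2, C8, N9 and N5, in which the two nitrogen atoms are neighbours and O2 links C4 to C8. C4 also carries an exocyclic carbonyl oxygen, and N9 bears no substituent. Two bonds break, C8-O2 and N5-C4, and both lie in the ring. Their loss divides the five ring atoms into two fragments: C4 and O2 on one side, and the chain of C8, N9 and N5 on the other. C4-O2 rises to a double bond in `O=[C:4]=[O:2]`, whose second oxygen is the former carbonyl oxygen on C4. The ring double bond between C8 and N9 rises to a triple bond in the other product, `CC[N-:5][N+:9]#[C:8]c1ccc(C(=O)OC)cc1`. In that neutral product, the atoms run in an open chain from the aryl carbon C8 through N9 to N5. N9 has a formal positive charge, and N5, the end of the chain with the ethyl group, has a formal negative charge. Barriers are heights above the reactant at its lowest located minimum; nothing was optimised in a solvent model: the gas-phase geometries are kept, and the energy in such a model is computed on them as they are; the barriers told here are electronic energies, all at B3LYP-D3(BJ)/def2-SVP. This step's barrier is 55.0 kcal/mol in the gas phase and 51.4 kcal/mol in a conductor-like polarizable continuum model of acetonitrile: a change of -3.6 kcal/mol. Taking the 111 counted steps of the class together, the shift of the barrier has -4.0 kcal/mol as its median and -5.4 kcal/mol to -2.7 kcal/mol as the span of eight in ten; this step belongs to those counted and lies within that span. Turning to a further step of this class, the barrier in the gas phase less 4.0 kcal/mol serves as the estimate of the one in the conductor-like model of acetonitrile; the margin that goes with the estimate is 1.4 kcal/mol (so far does the span reach from its median); that margin is on the change of medium alone. On the present step 55.0 kcal/mol less 4.0 kcal/mol comes out at 51.0 kcal/mol; the calculation in the conductor-like model of acetonitrile gives 51.4 kcal/mol, so that 0.4 kcal/mol lies between the two, inside the margin; without the 4.0 kcal/mol of the rule the gap is 3.6 kcal/mol.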